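Both paths start from the same two molecules, the diene `C1C[C:4](=[CH2:1])[C:5]1=[CH2:7]` and the aldehyde `CCOC(=O)C[CH:8]=[O:3]`. The diene is a four-membered ring with two neighbouring ring carbons, C4 and C5, each carrying an exocyclic methylene end: C1 on C4 and C7 on C5. The aldehyde has its carbonyl group at C8 and O3, and C8 carries a methylene that leads on to the ethyl ester group. Drawn as one reaction, the change is `C1C[C:4](=[CH2:1])[C:5]1=[CH2:7].CCOC(=O)C[CH:8]=[O:3]>>CCOC(=O)C[C@H:8]1[CH2:7][C:5]2=[C:4](CC2)[CH2:1][O:3]1`.

Which bonds change on the way? Two bonds form, C7-C8 and C1-O3. C5-C4 rises to a double bond, and C7-C5, C4-C1 and C8-O3 each drop to a single bond. In the product, the atoms C8, C7, C5, C4, C1 and O3 make up a six-membered ring, and this ring is fused to the four-membered ring at C4 and C5. The ester chain stays on C8, now a stereocentre with four different groups: hydrogen, the ester chain, C7 and O3.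

Where, then, do the two paths part? The bonds are the same on both, and the paths go by name: the endo path leads to `CCOC(=O)C[C@H:8]1[CH2:7][C:5]2=[C:4](CC2)[CH2:1][O:3]1`, the exo path to `CCOC(=O)C[C@@H:8]1[CH2:7][C:5]2=[C:4](CC2)[CH2:1][O:3]1`. The two drawings are mirror images, but the handedness drawn at C8 is arbitrary, as each path gives both enantiomers. Three things stay open. How far have C7-C8 and C1-O3 come at each transition state? What barrier does each path have? And in what do the two transition states differ?

Start with the endo path. The reacting atoms form a ring of six atoms at its transition state, and the optimised structure has 1.98 Å for C7-C8 and 2.05 Å for C1-O3 at the endo transition state. For the progress of the bonds, the bond orders are of Wiberg's kind, in the IAO basis, at B3LYP-D3(BJ)/def2-SVP. How evenly do the two new bonds form here? The calculation finds a synchronicity of 0.82 at the endo transition state.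

The exo path also has a ring of six reacting atoms at its transition state. Its optimised structure shows 2.04 Å for C7-C8 and 2.02 Å for C1-O3 at the exo transition state, and the same measure comes to a synchronicity of 0.87 at the exo transition state. Where does each transition state stand along its path? The transition state is central in both paths.

What barrier does each path have? The energies come in here, and unless something else is named, barriers are counted from the separated molecules and given in electronic energy, in the gas phase, at ωB97M-V/def2-TZVP//B3LYP-D3(BJ)/def2-SVP. In the calculation, going from the endo path to the exo path raises the barrier in electronic energy above the separated molecules at ωB97M-V/def2-TZVP//B3LYP-D3(BJ)/def2-SVP in the gas phase by 3.2 kcal/mol, from 22.7 kcal/mol to 25.9 kcal/mol. The endo path is favoured over the exo path, of the paths computed. Each path also ends with its own reaction energy, and on that side the reaction energy in electronic energy between the separate, relaxed molecules of the two sides at ωB97M-V/def2-TZVP//B3LYP-D3(BJ)/def2-SVP in the gas phase on the exo path, -26.0 kcal/mol, is lower than that on the endo path, -24.6 kcal/mol. Since enantiomers have the same energy, this gap can only come from the conformers computed.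

In what do the two transition states differ? One distance stands apart: C7-C8 at the exo transition state, 2.04 Å, is longer than that bond at the endo transition state, 1.98 Å. Two other quantities come next, and the two paths are about the same in the C1-O3 distance and the mean share of their change in bond order that the two forming bonds have made, all at the transition state. Turning to the endo transition state alone, which of the two new bonds has come further? At the endo transition state, C1-O3 is less advanced than C7-C8.

And the barriers at the level used for the geometries? The barrier in electronic energy above the separated molecules at B3LYP-D3(BJ)/def2-SVP in the gas phase on the endo path, 16.3 kcal/mol, is lower than that on the exo path, 20.6 kcal/mol.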